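`N[CH:7]=[O:1].[H]/N=[CH:4]/[NH:3]N`

Two bonds have to be made here, N3-C7 and C4-O1, and one has to go, N3-C4. The partners are `N[CH:7]=[O:1]`, a small amide whose carbonyl carbon is C7 and whose carbonyl oxygen is O1, and `[H]/N=[CH:4]/[NH:3]N`, in which the carbon C4 carries an imine nitrogen on one side and N3 on the other, with N3 bearing a further amino group. The product is `[H]/N=[CH:4]/[O:1][CH:7](N)[NH:3]N`. Reading the drawings side by side, N3 has moved over to C7 and brought its amino group along, O1 now sits between C7 and C4, and C7-O1 drops to a single bond. C4 keeps its imine nitrogen throughout. In effect the carbonyl group has slotted itself into the bond that joined N3 to C4.

The four reacting atoms, N3, C7, O1 and C4, form a ring of four atoms at the transition state.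

That leaves several things open. How high is the top of the path? Where along the bond changes does it lie? Does the bond being given up keep pace with the new bond at N3? And where do the atoms stand at the product end of the stretch?

Two conventions are needed before any number appears. For the energies, the level is B3LYP-D3(BJ)/def2-SVP in the gas phase and the energies are given in electronic energy, unless something else is named; a barrier is counted from the complex of the two partners. For the bonding, the charges are IAO charges and the bond orders are of Wiberg's kind, in the IAO basis.

The place to look is the top of the path, at the three bonds around the small ring, each with its length and bond order. In the calculation, 48% into the stretch of the path in which the bonds change, the electronic energy at B3LYP-D3(BJ)/def2-SVP in the gas phase stands at 61.8 kcal/mol above the complex of the two partners; N3-C7 is 1.59 Å long (bond order 0.75), C4-O1 is 1.66 Å long (0.57), N3-C4 is 1.63 Å long (0.72). As for location, the transition state comes at 48% of the stretch of the path in which the bonds change. The climb to this point comes out as a barrier of 61.8 kcal/mol in electronic energy above the complex of the two partners at B3LYP-D3(BJ)/def2-SVP in the gas phase. An energy on the same geometry with the second method yields a barrier of 57.2 kcal/mol in electronic energy above the complex of the two partners at ωB97M-V/def2-TZVP//B3LYP-D3(BJ)/def2-SVP in the gas phase.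

N3 is the atom that trades one carbon for another, and it is worth asking how that trade is timed. For the two bonds at this nitrogen, along the path N3-C4 lags behind N3-C7.

What remains is the product end of the stretch. The things to check there are the distance between N3 and its former partner C4, and the state of the two new links at C7 and at C4. The computed path has it that 99% into the stretch of the path in which the bonds change, the electronic energy at B3LYP-D3(BJ)/def2-SVP in the gas phase stands at 34.3 kcal/mol above the complex of the two partners; N3-C7 is 1.47 Å long (bond order 0.97), C4-O1 is 1.36 Å long (1.01), N3-C4 is 2.41 Å long (0.05).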